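Fluorine and a formyl group mark the two partners in `F/[CH:6]=[CH:7]/[CH:3]=[CH2:8].CC[C:1](C=O)=[CH2:4]>>CC[C@@:1]1(C=O)[C@H:6](F)[CH:7]=[CH:3][CH2:8][CH2:4]1`. Fluorine sits on C6, at one end of the chain C6, C7, C3, C8, and the far end C8 is a methylene end. C1 carries an ethyl group and the formyl group, and C4, its partner in the double bond, is also a methylene end. Two bonds form, C8-C4 and C6-C1, and they close a six-membered ring in the product, with fluorine and the formyl group on neighbouring ring carbons. C7-C3 rises to a double bond, while C8-C3, C7-C6 and C4-C1 each drop to a single bond.

The step drawn here, read from left to right, is a Diels-Alder reaction.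

The saddle point of this step, endo with the formyl group as reference group and s-cis at the carbonyl group on C1, has a ring of six reacting atoms. It and the minima on both sides were optimised at B3LYP-D3(BJ)/def2-SVP; every other level here is a single point on those geometries. How high is the barrier at each level, and what does each change of level do to it?

Here the level is B3LYP-D3(BJ)/def2-SVP in the gas phase, energies are told in electronic energy and a barrier is measured from the separated molecules, save where something else is named. A change of basis set comes first, and with B3LYP-D3(BJ)/def2-SVP as the reference, B3LYP-D3(BJ)/def2-TZVP//B3LYP-D3(BJ)/def2-SVP gives a barrier, counted from the separated molecules, that is 4.5 kcal/mol higher, in electronic energy in the gas phase. The change of functional at the basis set of the geometry comes next, and with B3LYP-D3(BJ)/def2-SVP as the reference, PBE0-D3(BJ)/def2-SVP//B3LYP-D3(BJ)/def2-SVP gives a barrier, counted from the separated molecules, that is 1.5 kcal/mol lower, in electronic energy in the gas phase. Both changes at once come last, and with B3LYP-D3(BJ)/def2-SVP as the reference, PBE0-D3(BJ)/def2-TZVP//B3LYP-D3(BJ)/def2-SVP gives a barrier, counted from the separated molecules, that is 1.9 kcal/mol higher, in electronic energy in the gas phase. As for the barriers themselves, on the geometries optimised at B3LYP-D3(BJ)/def2-SVP, the saddle point's and those of the minima on both sides, the barrier in electronic energy above the separated molecules in the gas phase comes to 11.0 kcal/mol at B3LYP-D3(BJ)/def2-SVP, 15.5 kcal/mol at B3LYP-D3(BJ)/def2-TZVP, 9.5 kcal/mol at PBE0-D3(BJ)/def2-SVP and 12.9 kcal/mol at PBE0-D3(BJ)/def2-TZVP.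

How far do the two sides of the step lie apart at each level? The level of the geometry yields a -41.7 kcal/mol reaction energy at B3LYP-D3(BJ)/def2-SVP in the gas phase, in electronic energy, between the separate, relaxed molecules of the two sides. The change of basis set gives a -33.3 kcal/mol reaction energy at B3LYP-D3(BJ)/def2-TZVP//B3LYP-D3(BJ)/def2-SVP in the gas phase, in electronic energy, between the separate, relaxed molecules of the two sides. The change of functional gives a -51.1 kcal/mol reaction energy at PBE0-D3(BJ)/def2-SVP//B3LYP-D3(BJ)/def2-SVP in the gas phase, in electronic energy, between the separate, relaxed molecules of the two sides. Both changes at once give a -44.1 kcal/mol reaction energy at PBE0-D3(BJ)/def2-TZVP//B3LYP-D3(BJ)/def2-SVP in the gas phase, in electronic energy, between the separate, relaxed molecules of the two sides.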